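Let us write up the line the forecaster looked at: `[H]/[N:9]=[C:2](\C)[C:4]1(C)N[CH:7]1O.[H][H]>>C/[C:2]([NH2:9])=[C:4](/C)N[CH2:7]O`. The forecaster's first thought was that the hydrogen molecule would add across an array of six atoms as a group transfer. The forecaster reasoned that six electrons would move in a cycle and that the step should be thermally allowed.

Before we follow that thought further, we read the drawing slowly. Partner A is `[H][H]`, which bears Ha and Hb, and partner B is `[H]/[N:9]=[C:2](\C)[C:4]1(C)N[CH:7]1O`, which bears C2, C4, C7 and N9. Partner B carries a three-membered ring of C4, C7 and a nitrogen. C7 bears the hydroxyl group. C4 bears a methyl group and C2, and C2 bears a methyl group and the double bond to N9. On the product side the three-membered ring is gone, Hb sits on N9 and Ha sits on C7. Two bonds form, C7-Ha and N9-Hb. Two bonds break, Hb-Ha and C7-C4. C2-N9 drops to a single bond and C4-C2 rises to a double bond.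

Back to the forecaster. It judged that the strong, nonpolar bond of the hydrogen molecule would be the dominant cost. It expected the opening of the three-membered ring to pay some of that back. It also expected the ring nitrogen and the hydroxyl group on C7 to ease the break of C7-C4. It thought N9 would be a good acceptor for Hb. The methyl groups should give only limited help, and the geometry of bringing the hydrogen molecule over ring and imine at once should be demanding. The forecaster guessed one figure for the barrier from that balance. It expected C7-C4 to be clearly stretched and still partly bonded at the transition state. It expected C7-Ha to be long, since hydrogen transfer to carbon should lag. It concluded that bond breaking and bond forming would stand at like stages, and that the transition state would be central.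

Let us turn to the calculation. The saddle point carries a single imaginary frequency of 1294i cm-1, and the path has a single stage. Which atoms move in that mode? Hb-Ha makes up 53% of the stretching of the four forming and breaking bonds in the imaginary mode, and C7-Ha makes up 32% of the stretching of the four forming and breaking bonds in the imaginary mode.

How high does this saddle point sit? Barriers are counted from the complex of the two partners; unless something else is named they are given in electronic energy, in the gas phase, at M06-2X/def2-TZVP//B3LYP-D3(BJ)/def2-SVP. The step as a whole comes to a -32.3 kcal/mol reaction energy in electronic energy between the minima at the two ends of the path at M06-2X/def2-TZVP//B3LYP-D3(BJ)/def2-SVP in the gas phase. What does it cost to bend the two partners into shape? The electronic distortion energy of partner A at B3LYP-D3(BJ)/def2-SVP in the gas phase, 35.0 kcal/mol, is smaller than that of partner B, 46.6 kcal/mol. At this level, the forecaster's guess that the bond of the hydrogen molecule would be the dominant cost does not hold for the distortion energy. Against that stands an electronic interaction energy of -25.7 kcal/mol between the two distorted partners at the transition state at B3LYP-D3(BJ)/def2-SVP in the gas phase. With these in hand we come to the climb itself. Keeping the structures of the saddle point and of the minima on both sides as B3LYP-D3(BJ)/def2-SVP gave them, the barrier in electronic energy above the complex of the two partners in the gas phase is 53.1 kcal/mol at B3LYP-D3(BJ)/def2-SVP, 60.9 kcal/mol at ωB97M-V/def2-TZVP and 62.0 kcal/mol at M06-2X/def2-TZVP. The blind forecast of 38.0 kcal/mol for the barrier in electronic energy above the complex of the two partners at M06-2X/def2-TZVP//B3LYP-D3(BJ)/def2-SVP in the gas phase lies 24.0 kcal/mol under the calculated value.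

We go around the ring of six atoms at the saddle point, bond by bond. The hydrogen molecule begins with Hb-Ha measuring 0.76 Å at the reactant end of the path and arrives at Hb-Ha measuring 1.19 Å at the transition state. For the bond to nitrogen we have N9-Hb measuring 1.17 Å, and then N9-Hb measuring 1.01 Å at the product end of the path. On the carbon side we set C7-Ha measuring 1.11 Å against C7-Ha measuring 1.79 Å at the transition state. The forecast of 1.50 Å for C7-Ha is 0.29 Å shorter than the calculated value. For the remaining bond the path begins with C7-C4 measuring 1.51 Å at the reactant end of the path and arrives at C7-C4 measuring 1.86 Å at the transition state. The forecast of 2.05 Å for C7-C4 is 0.19 Å longer than the calculated value.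

How far has each bond come? Bond orders are Wiberg bond orders in the IAO basis and charges are IAO charges, at B3LYP-D3(BJ)/def2-SVP. The bond order of C7-Ha at the transition state, 0.34, is smaller than that of N9-Hb, 0.62, and the bond order of C7-C4 at the transition state, 0.42, is larger than that of Hb-Ha, 0.31. Along the chain from N9 to C4 we have a C2-N9 bond order of 1.34 at the transition state and a C4-C2 bond order of 1.34.

Which pair of frontier orbitals faces each other across the narrower gap? The gap from the HOMO of partner A to the LUMO of partner B at B3LYP-D3(BJ)/def2-SVP, 11.7 eV, is larger than the gap from the HOMO of partner B to the LUMO of partner A at B3LYP-D3(BJ)/def2-SVP, 8.3 eV. Between the partners, partner B has given up 0.07 e of charge at the transition state, and partner A has taken up 0.07 e of charge at the transition state.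

Last we write the progress of the four bonds in a column on the board. Hb-Ha has made 69% of its change in bond order at the transition state, and N9-Hb has made 67% of its change in bond order. C7-C4 has made 54% of its change in bond order, and C7-Ha has made 37% of its change in bond order. On average the four forming and breaking bonds stand at 57% of their change in bond order, with a synchronicity of 0.87 at the transition state. The blind forecast that the transition state would be central holds: the saddle point is central.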